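Given `C[C:8](=O)[O:5]/[C:1](C)=[N:2]/c1ccccc1F>>C[C:8](=O)[N:2](c1ccccc1F)[C:1](C)=[O:5]`, which bonds have to be made and which broken, and what reaction energy goes with that?

As drawn, from left to right, this step is a Mumm rearrangement. N2-C8 is the bond to be made, and O5-C8 is the bond to be broken. Both of these bonds end at C8, the carbonyl carbon of an acetyl group. On the left stands a single neutral molecule in which O5 bridges C8 and C1. C1 is joined to O5 by a single bond and to N2 by a double bond. N2 carries a benzene ring with a fluorine on the ring carbon next to the one bonded to N2. A methyl group sits on C1 and another on C8. On the right stands a single neutral molecule too, an imide, and it holds the same atoms as the left side. N2 is the bridge between C1 and C8 there, and O5 has no bond to C8. C1-N2 drops to a single bond. C1-O5 rises to a double bond. O5 is then the carbonyl oxygen of a second acetyl group, with C1 as its carbonyl carbon. These two bonds stand on both sides of the drawing, each with a new order, and neither is a bond made or broken. The product's nitrogen N2 bears both acetyl groups and the fluorinated ring, and the carbon-nitrogen double bond of the left side has gone.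

Each reaction energy is the difference between the reactant and the product, each at its lowest located minimum: what the product side has, less what the reactant side has; a single level serves throughout, B3LYP-D3(BJ)/def2-SVP in the gas phase, for geometries and harmonic frequencies too; throughout this class one molecule becomes another; each species counts as an ideal gas at 1 atm, 298.15 K. A correction of +0.7 kcal/mol leads from this step's reaction energy of -14.5 kcal/mol in electronic energy to -13.8 kcal/mol in free energy. The entropy term alone comes to +0.3 kcal/mol: as many molecules leave as entered, and what changes is mostly vibration; the remaining +0.4 kcal/mol of the correction comes from zero-point energy and thermal enthalpy. Class aside, over 14,077 computed steps in which one molecule becomes another, none larger than 26 non-hydrogen atoms, the middle one of the corrections is 0.0 kcal/mol; four in five stay between -1.7 kcal/mol and +2.8 kcal/mol; for any such step of a class not counted here the electronic reaction energy stands as the estimate; margin 2.8 kcal/mol. In this one class 147 steps are counted: median correction +1.7 kcal/mol, four fifths of them between +1.0 kcal/mol and +2.3 kcal/mol; this step lies under that range. The reaction energy in free energy of a further step of this class is estimated by its electronic reaction energy plus 1.7 kcal/mol, the margin being 0.7 kcal/mol, that range's farthest reach from its median; neither margin says how accurate a reaction energy is at this level: each measures the spread of the correction. Here the rule by the count of molecules leaves -14.5 kcal/mol as it stands, and the calculation gives -13.8 kcal/mol: a gap of 0.7 kcal/mol, inside that rule's margin of 2.8 kcal/mol. With the class known, -14.5 kcal/mol plus 1.7 kcal/mol comes to -12.8 kcal/mol, which leaves 1.0 kcal/mol to the computed -13.8 kcal/mol, outside the class's margin of 0.7 kcal/mol; here the coarser rule comes nearer.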